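Which groups sit on or next to the reacting atoms in `F[C:7](=[CH2:8])[CH:1]=[O:9].CCO[CH:5]=[CH2:2]>>CCO[C@@H:5]1[CH2:8][C:7](F)=[CH:1][O:9][CH2:2]1`? On the left, fluorine stands on C7, between the methylene end C8 and the aldehyde carbon C1, which carries O9. In the second molecule, ethyl vinyl ether, the ethoxy group stands on C5, and C2 is the methylene end.

As drawn, from left to right, this step is a hetero-Diels-Alder reaction of a heterodiene with an alkene.

What does each molecule bring to the step? The heterodiene `[CH2:8]=[C:7](F)[CH:1]=[O:9]` offers the chain C8, C7, C1, O9, with double bonds at C8-C7 and C1-O9. The alkene `[CH2:2]=[CH:5]OCC` offers its double bond C5-C2.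

Which bonds are new on the product side? C8-C5 forms, joining the methylene end of the heterodiene to the carbon with the ethoxy group. O9-C2 forms, joining the aldehyde oxygen to the methylene end of the alkene.

What is gone? C8-C7 drops to a single bond, as do C1-O9 and C5-C2, while C7-C1 rises to a double bond.

What stands on the product side? The product `CCO[C@H:5]1[CH2:2][O:9][CH:1]=[C:7](F)[CH2:8]1` is a dihydropyran, a ring of six atoms in the sequence C5, C8, C7, C1, O9, C2. Fluorine stands on the ring double bond, at C7, and C5, a stereocentre, carries the ethoxy group and one hydrogen.

The comparison is of electronic energies in the gas phase; reaction energies are differences between the separate, relaxed molecules of the two sides; the geometries come from B3LYP-D3(BJ)/def2-SVP and stay the same at both levels.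

From B3LYP/def2-SVP to B3LYP-D3(BJ)/def2-SVP this step's reaction energy goes from -20.0 kcal/mol to -25.4 kcal/mol; that is a shift of -5.4 kcal/mol.

For this class (174 counted steps), the shift has a median of -6.8 kcal/mol, eight of ten from -8.8 kcal/mol to -5.6 kcal/mol; this step, one of those counted, lies over that span.

On a further step of the class, take 6.8 kcal/mol off the value at B3LYP/def2-SVP, and the result estimates its reaction energy at B3LYP-D3(BJ)/def2-SVP; the margin is 2.0 kcal/mol, as far as that span reaches from the median; what the margin covers is the shift's spread among the counted steps, not the error of either level.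

This step by the rule: -20.0 kcal/mol less 6.8 kcal/mol comes to -26.8 kcal/mol, where B3LYP-D3(BJ)/def2-SVP gives -25.4 kcal/mol; 1.4 kcal/mol apart, inside the margin; since the margin is the span's longer side, a step beyond the end nearer the median can still lie inside it.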